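`FC(F)(F)O[C:8](COC/[CH:9]=[CH:2]/[CH:1]=[CH2:4])=[CH2:3]`

Note to self, start from the drawing. C8 carries the trifluoromethoxy group and is doubly bonded to the terminal carbon C3. C8 also holds a methylene that runs through an ether oxygen and a second methylene to C9. C9 opens the conjugated chain C9, C2, C1, C4, which ends at the terminal carbon C4.

The step as drawn: `FC(F)(F)O[C:8](COC/[CH:9]=[CH:2]/[CH:1]=[CH2:4])=[CH2:3]>>FC(F)(F)O[C@:8]12COC[C@H:9]1[CH:2]=[CH:1][CH2:4][CH2:3]2`.

As drawn, from left to right, this step is an intramolecular Diels-Alder reaction.

Two bonds form, C4-C3 and C9-C8. C1-C2 rises to a double bond. C4-C1, C2-C9 and C3-C8 each drop to a single bond. The product is a bicycle: a five-membered ring holding the ether oxygen, fused to a six-membered ring. At the saddle point the ring fusion is cis.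

What should this cost? The forecaster judged the electronic pairing poor. It reasoned that the diene carried only alkyl substitution and that the oxygen on the dienophile donated into its double bond. The forecaster concluded that neither partner would be strongly activated toward the other. The new quaternary carbon at C8 was expected to add to the cost. The forecaster reasoned that the tether would preorganize the partners and that the barrier would still stay up. For the overall energy, the forecaster reasoned that trading pi bonds for sigma bonds would make the step exothermic. It thought that the cis fusion and the quaternary centre would trim that gain somewhat.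

Now the energies: what follows is electronic energy at ωB97M-V/def2-TZVP on geometries from B3LYP-D3(BJ)/def2-SVP in the gas phase, with each barrier counted from the reactant at its lowest located minimum, wherever nothing else is named. The calculation gives a 25.8 kcal/mol barrier at ωB97M-V/def2-TZVP//B3LYP-D3(BJ)/def2-SVP in the gas phase, in electronic energy, above the reactant at its lowest located minimum. On the height of the climb, the blind forecast of 26.0 kcal/mol for the barrier in electronic energy above the reactant at its lowest located minimum at ωB97M-V/def2-TZVP//B3LYP-D3(BJ)/def2-SVP in the gas phase came out 0.2 kcal/mol too high, which counts as a hit.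

So what does that number start from? The minimum at the reactant end of the path is a starting point of its own. Counted from it, the same saddle point carries a 21.5 kcal/mol barrier at ωB97M-V/def2-TZVP//B3LYP-D3(BJ)/def2-SVP in the gas phase, in electronic energy, above the minimum at the reactant end of the path.

Next, the level of theory. Level after level on the same structures (the saddle point and the minima on both sides, from B3LYP-D3(BJ)/def2-SVP), the barrier in electronic energy above the reactant at its lowest located minimum in the gas phase reads 21.4 kcal/mol at B3LYP-D3(BJ)/def2-SVP, 24.1 kcal/mol at M06-2X/6-311+G(d,p), 26.2 kcal/mol at M06-2X/def2-TZVP and 25.8 kcal/mol at ωB97M-V/def2-TZVP. Starting from the geometry's own level, going from B3LYP-D3(BJ)/def2-SVP to M06-2X/6-311+G(d,p)//B3LYP-D3(BJ)/def2-SVP, in electronic energy in the gas phase, raises the barrier, counted from the reactant at its lowest located minimum, by 2.7 kcal/mol. Likewise, going from B3LYP-D3(BJ)/def2-SVP to M06-2X/def2-TZVP//B3LYP-D3(BJ)/def2-SVP, in electronic energy in the gas phase, raises the barrier, counted from the reactant at its lowest located minimum, by 4.8 kcal/mol.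

Where does the step lead? The step has a reaction energy of -45.4 kcal/mol at ωB97M-V/def2-TZVP//B3LYP-D3(BJ)/def2-SVP in the gas phase, in electronic energy, between the minima at the two ends of the path. The calculation also gives a reaction energy of -42.6 kcal/mol at B3LYP-D3(BJ)/def2-SVP in the gas phase, in electronic energy, between the minima at the two ends of the path. Last, the step has a reaction energy of -41.1 kcal/mol at ωB97M-V/def2-TZVP//B3LYP-D3(BJ)/def2-SVP in the gas phase, in electronic energy, between the reactant and the product, each at its lowest located minimum. The blind forecast of -33.0 kcal/mol for the reaction energy in electronic energy between the reactant and the product, each at its lowest located minimum at ωB97M-V/def2-TZVP//B3LYP-D3(BJ)/def2-SVP in the gas phase came out 8.1 kcal/mol too high.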